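On seeing the two structures, the forecaster thought of a ring closure in which both new bonds would be made in one passage over a single saddle point. The structures themselves say this much: partner A is `CC[C:8]1=[CH:9][CH:5]=[CH:3]C1`, which bears C3, C5, C8 and C9, and partner B is `[CH2:6]=[C:4](Br)C=O`, which bears C4 and C6. The reaction as drawn is `CC[C:8]1=[CH:9][CH:5]=[CH:3]C1.O=C[C:4](Br)=[CH2:6]>>CC[C@@:8]12C[C@@H:3]([CH:5]=[CH:9]1)[C@:4](Br)(C=O)[CH2:6]2`. In partner A the ethyl group stands on C8, one end of the four-carbon chain that runs through C9 and C5 to C3. In partner B the bromine atom and the aldehyde group both stand on C4, while C6 is a methylene end. In the product C8 and C4 each carry four carbon or bromine neighbours and no hydrogen.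

The forecaster reasoned that the aldehyde group and the bromine atom would draw electron density away from the alkene of partner B, and that C6 should therefore be its most reactive site toward partner A. It reasoned further that the ethyl group would push electron density toward C8 and would stabilise positive character developing there, a premise that is probably mistaken: such a group usually makes the far end, C3, the more nucleophilic one, and bonding first at C8 would leave the positive character on C9 and C3. From this the forecaster concluded that the bond from C8 to C6 should be the tighter of the two contacts at the saddle point, and that the contact between C3 and C4 should remain the more open one. The forecaster argued that a dienophile activated in this way, paired with a diene bearing a donating substituent, should meet a barrier that is easy to cross. It expected the forming bonds still to be long and the carbon skeleton to be only slightly reshaped at the top of the barrier.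

The geometry comes before any energy. The reacting atoms form a ring of six atoms at the saddle point, in the exo arrangement, with the aldehyde carbonyl group s-cis to the C4-C6 double bond, and the optimised structure has a single imaginary frequency of 444i cm-1. For the bond at the ethyl-bearing carbon, the calculation finds a C8-C6 distance of 2.00 Å at the transition state. Set against that distance, the forecast of 2.20 Å for C8-C6 is 0.20 Å longer than the calculated value. The other new bond, at the carbon that carries bromine and aldehyde, shows a C3-C4 distance of 2.62 Å. The forecast of 2.55 Å for C3-C4 is 0.07 Å shorter than the calculated value and counts as a hit.

How far the bonding has come is a separate question from the distances, and it needs a definition: by bond order is meant the Wiberg bond order in the IAO basis, by charge the IAO charge, at B3LYP-D3(BJ)/def2-SVP. In these terms C8-C6 has made 50% of its change in bond order at the transition state, and C3-C4 has made 20% of its change in bond order. The same analysis states that on average the two forming bonds stand at 35% of their change in bond order. Regarding the position of the saddle point along the path, the blind forecast that the transition state would be early holds: the saddle point is early.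

What remains is the height of the barrier, for which a convention has to be fixed: unless something else is named, an energy here is an electronic energy with zero-point energy at ωB97M-V/def2-TZVP on geometries from B3LYP-D3(BJ)/def2-SVP in the gas phase, and a barrier is counted from the separated molecules. At the level of the geometry optimisation the step shows a barrier of 3.8 kcal/mol in electronic energy above the separated molecules at B3LYP-D3(BJ)/def2-SVP in the gas phase. A decomposition at that same level assigns 15.1 kcal/mol of electronic energy to distort partner A into its transition-state shape at B3LYP-D3(BJ)/def2-SVP in the gas phase and 11.2 kcal/mol of electronic energy to distort partner B into its transition-state shape at B3LYP-D3(BJ)/def2-SVP in the gas phase. Opposite these two costs stands an electronic interaction energy of -22.6 kcal/mol between the two distorted partners at the transition state at B3LYP-D3(BJ)/def2-SVP in the gas phase. The product side is described by a reaction energy of -27.3 kcal/mol in electronic energy with zero-point energy between the separate, relaxed molecules of the two sides at ωB97M-V/def2-TZVP//B3LYP-D3(BJ)/def2-SVP in the gas phase. With the refined energies and the zero-point term included, the computed profile has a barrier of 12.2 kcal/mol in electronic energy with zero-point energy above the separated molecules at ωB97M-V/def2-TZVP//B3LYP-D3(BJ)/def2-SVP in the gas phase. For this last quantity, the blind forecast of 14.5 kcal/mol for the barrier in electronic energy with zero-point energy above the separated molecules at ωB97M-V/def2-TZVP//B3LYP-D3(BJ)/def2-SVP in the gas phase lies 2.3 kcal/mol over the calculated value.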